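Look at the two partners with me, class, and read off what sits where. In `C[N-:4][N+:3]#[C:6]C(=O)OC` the carbon C6 carries the ester group and has a triple bond to N3. N3 bears the formal positive charge and is joined to N4, which bears the formal negative charge and a methyl group. In `C[C:7]#[C:9]c1ccccn1` you have an alkyne: C7 carries a methyl group, and C9 carries a pyridine ring, attached through the ring carbon next to the ring nitrogen. Take a pencil and mark C6, C9, N4 and C7 on the two partners: these four atoms carry the new bonds, and N3 lies between C6 and N4. Now write the reaction out in full: `COC(=O)[C:6]#[N+:3][N-:4]C.C[C:7]#[C:9]c1ccccn1>>COC(=O)[c:6]1[n:3][n:4](C)[c:7](C)[c:9]1-c1ccccn1`.

As drawn, from left to right, this step is a 1,3-dipolar cycloaddition of a nitrile imine to an alkyne.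

Compare the two sides and you can see that two bonds form, C6-C9 and N4-C7. The carbon with the ester group joins the alkyne carbon with the pyridine ring, and the nitrogen with the methyl group joins the alkyne carbon with the other methyl group. The product, `COC(=O)c1nn(C)c(C)c1-c1ccccn1`, has a five-membered ring with two neighbouring nitrogens, and each group you met on the partners is still in place on it.

Now to the calculation, and a word on conventions: the level here is B3LYP-D3(BJ)/def2-SVP in the gas phase and the kind of energy electronic energy, save where another is named; a barrier is measured from the complex of the two partners. A second convention: bond orders are Wiberg bond orders in the IAO basis. The path has a single stage.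

Where does the transition state lie? The transition state comes at 21% of the stretch of the path in which the bonds change. How far have the bond changes come there? Judged by how far the bond changes have come at the transition state, 16% on average (under 40% early, over 60% late), the transition state is early; the per cent of the stretch says where it lies on the way, which is another measure. And how high is it? The calculation gives a 16.6 kcal/mol barrier at B3LYP-D3(BJ)/def2-SVP in the gas phase, in electronic energy, above the complex of the two partners, and beside it stands a 17.2 kcal/mol barrier at ωB97M-V/def2-TZVP//B3LYP-D3(BJ)/def2-SVP in the gas phase, in electronic energy, above the complex of the two partners.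

Now keep your eye on the atoms C6 and C9, and on N4 and C7. 26% of the way along the stretch of the path in which the bonds change the electronic energy at B3LYP-D3(BJ)/def2-SVP in the gas phase lies 16.3 kcal/mol above the complex of the two partners; C6-C9 measures 2.23 Å (bond order 0.27), N4-C7 measures 2.41 Å (0.22).

Now look again at C6, C9, N4 and C7. 96% of the way along that stretch the energy lies at -68.6 kcal/mol; C6-C9 measures 1.48 Å (bond order 1.18), N4-C7 measures 1.49 Å (1.14).

The path goes on beyond the point at 96% of that stretch: the energy there is still 27.8 kcal/mol above the minimum at the product end of the path. The step comes with a reaction energy of -96.4 kcal/mol at B3LYP-D3(BJ)/def2-SVP in the gas phase, in electronic energy, between the minima at the two ends of the path.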